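Let us start with what is on the board: `C[C:8](=[CH2:4])[C:3](F)=[CH2:5].C/[N:2]=[CH:6]/C1OCCO1>>C[C:8]1=[C:3](F)[CH2:5][C@H:6](C2OCCO2)[N:2](C)[CH2:4]1`. In the four-carbon chain, C3 carries the fluorine and C8 carries the methyl group, and these two inner carbons are joined to each other. C4 and C5 are bare methylene ends, C4 doubly bonded to C8 and C5 doubly bonded to C3. In the partner, N2 carries a methyl group and is doubly bonded to C6. C6 carries one hydrogen and a ring of five atoms with two oxygens in it. As drawn, from left to right, this step is a hetero-Diels-Alder reaction of a diene with a heterodienophile. Two bonds form, C5-C6 and C4-N2. C6-N2 drops to a single bond, C5-C3 drops to a single bond, C8-C4 drops to a single bond, and C3-C8 rises to a double bond. The product is a ring of six atoms, with the fluorine and the methyl group on its one double bond.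

Our structures, the saddle point and the minima on both sides, come from a single optimisation at B3LYP-D3(BJ)/def2-SVP. At the saddle point the reacting atoms form a ring of six atoms, and the shape is exo. Every other level is a single point on those structures. What does the dispersion term do to the barrier? And how far does the number differ from one level to another? What follows is electronic energy at B3LYP-D3(BJ)/def2-SVP in the gas phase, with each barrier counted from the separated molecules, wherever nothing else is named.

We take the dispersion term to begin with: at B3LYP-D3(BJ)/def2-SVP, in electronic energy, the D3(BJ) dispersion term lowers the barrier, counted from the separated molecules, by 12.3 kcal/mol. Next we keep the same functional and take another basis set. Set against B3LYP-D3(BJ)/def2-SVP, B3LYP-D3(BJ)/6-31G(d)//B3LYP-D3(BJ)/def2-SVP moves the barrier, counted from the separated molecules, by 0.4 kcal/mol: the two values count as about the same; both barriers are in electronic energy in the gas phase. Now a second functional, on the original basis set. Set against B3LYP-D3(BJ)/def2-SVP, PBE0-D3(BJ)/def2-SVP//B3LYP-D3(BJ)/def2-SVP lowers the barrier, counted from the separated molecules, by 1.7 kcal/mol; both barriers are in electronic energy in the gas phase. We stay with that second functional and take a different basis set. Set against B3LYP-D3(BJ)/def2-SVP, PBE0-D3(BJ)/def2-TZVP//B3LYP-D3(BJ)/def2-SVP raises the barrier, counted from the separated molecules, by 4.0 kcal/mol; both barriers are in electronic energy in the gas phase. Finally we write up a third functional with a basis set of its own. Set against B3LYP-D3(BJ)/def2-SVP, ωB97X-D/6-311+G(d,p)//B3LYP-D3(BJ)/def2-SVP raises the barrier, counted from the separated molecules, by 7.7 kcal/mol; both barriers are in electronic energy in the gas phase.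

Now for the barriers themselves, in the same order, with the geometry's own level in front. Keeping the structures of the saddle point and of the minima on both sides as B3LYP-D3(BJ)/def2-SVP gave them, the barrier in electronic energy above the separated molecules in the gas phase is 13.0 kcal/mol at B3LYP-D3(BJ)/def2-SVP, 25.3 kcal/mol at B3LYP/def2-SVP, 13.4 kcal/mol at B3LYP-D3(BJ)/6-31G(d), 11.3 kcal/mol at PBE0-D3(BJ)/def2-SVP, 17.0 kcal/mol at PBE0-D3(BJ)/def2-TZVP and 20.7 kcal/mol at ωB97X-D/6-311+G(d,p).

What do we write for the whole step, from the separate molecules to the product? We begin with a reaction energy of -38.3 kcal/mol at B3LYP-D3(BJ)/def2-SVP in the gas phase, in electronic energy, between the separate, relaxed molecules of the two sides. Beside it stands a reaction energy of -29.1 kcal/mol at B3LYP/def2-SVP//B3LYP-D3(BJ)/def2-SVP in the gas phase, in electronic energy, between the separate, relaxed molecules of the two sides. Then comes a reaction energy of -35.8 kcal/mol at B3LYP-D3(BJ)/6-31G(d)//B3LYP-D3(BJ)/def2-SVP in the gas phase, in electronic energy, between the separate, relaxed molecules of the two sides. Our list goes on with a reaction energy of -48.0 kcal/mol at PBE0-D3(BJ)/def2-SVP//B3LYP-D3(BJ)/def2-SVP in the gas phase, in electronic energy, between the separate, relaxed molecules of the two sides. After that we have a reaction energy of -39.4 kcal/mol at PBE0-D3(BJ)/def2-TZVP//B3LYP-D3(BJ)/def2-SVP in the gas phase, in electronic energy, between the separate, relaxed molecules of the two sides. The final entry on the board is a reaction energy of -38.0 kcal/mol at ωB97X-D/6-311+G(d,p)//B3LYP-D3(BJ)/def2-SVP in the gas phase, in electronic energy, between the separate, relaxed molecules of the two sides.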